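`CO/[CH:2]=[CH:9]/[CH:5]=[CH2:8].C[C:6](C=O)=[CH2:3]`

One position varies in this series: C2, the end of the diene's carbon chain that carries a group. Seven groups are tried there: methoxy, trifluoromethyl, bromo, methylthio, methyl, nitro and fluoro. What has to be known at the start is what all seven share, and the methoxy member can stand for them: `CO/[CH:2]=[CH:9]/[CH:5]=[CH2:8].C[C:6](C=O)=[CH2:3]>>CO[C@H:2]1[CH:9]=[CH:5][CH2:8][C@:6](C)(C=O)[CH2:3]1`.

Every member has the dienophile `[CH2:3]=[C:6](C)C=O`, with a methyl group and a formyl group on C6. Two bonds form, C8-C6 and C2-C3, and at the transition state the reacting atoms form a ring of six atoms. The drawn product of the methoxy member is `CO[C@H:2]1[CH:9]=[CH:5][CH2:8][C@:6](C)(C=O)[CH2:3]1`. In it C5-C9 rises to a double bond, C8-C5 drops to a single bond, C9-C2 drops to a single bond and C6-C3 drops to a single bond.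

What differs, then, and where does it sit? The group stands directly on a reacting atom, C2, which is one end of the new bond C2-C3. C8, the other end of the chain, carries only hydrogens in all seven. The drawn structures sort the members by the atom that joins the group to C2. Oxygen in `C=C/C=C/OC` and sulfur in `C=C/C=C/SC` each carry a methyl group. Carbon stands there in `C=C/C=C/C` and in `C=C/C=C/C(F)(F)F`. A halogen stands there in `C=C/C=C/F` and in `C=C/C=C/Br`. Nitrogen, with a formal positive charge, stands there in `C=C/C=C/[N+](=O)[O-]`.

Does a change of that atom move the barrier, and by how much? For that, energies are needed. Unless something else is named, an energy here is an electronic energy at ωB97M-V/def2-TZVP on geometries from B3LYP-D3(BJ)/def2-SVP in the gas phase and a barrier is counted from the separated molecules. The calculation places the seven side by side, in rising order of the barrier in electronic energy above the separated molecules at ωB97M-V/def2-TZVP//B3LYP-D3(BJ)/def2-SVP in the gas phase: the fluoro member, 20.1 kcal/mol, and the nitro member, 20.1 kcal/mol, and the methyl member, 20.2 kcal/mol, and the trifluoromethyl member, 20.3 kcal/mol, and the methylthio member, 20.4 kcal/mol, and the bromo member, 20.6 kcal/mol, about the same; the methoxy member, 21.7 kcal/mol. How wide is the whole spread? The seven barriers span a range of 1.6 kcal/mol between the lowest and the highest value of the barrier in electronic energy above the separated molecules at ωB97M-V/def2-TZVP//B3LYP-D3(BJ)/def2-SVP in the gas phase in the series.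

What has to be known next is whether anything else moves from member to member. One quantity at a time, and the reaction energies come first, group by group. With oxygen and sulfur on C2 the calculation has a reaction energy for the methoxy member of -38.1 kcal/mol in electronic energy between the separate, relaxed molecules of the two sides at ωB97M-V/def2-TZVP//B3LYP-D3(BJ)/def2-SVP in the gas phase and a reaction energy for the methylthio member of -41.8 kcal/mol in electronic energy between the separate, relaxed molecules of the two sides at ωB97M-V/def2-TZVP//B3LYP-D3(BJ)/def2-SVP in the gas phase. With carbon on C2 come a reaction energy for the methyl member of -41.6 kcal/mol in electronic energy between the separate, relaxed molecules of the two sides at ωB97M-V/def2-TZVP//B3LYP-D3(BJ)/def2-SVP in the gas phase and a reaction energy for the trifluoromethyl member of -45.4 kcal/mol in electronic energy between the separate, relaxed molecules of the two sides at ωB97M-V/def2-TZVP//B3LYP-D3(BJ)/def2-SVP in the gas phase. The two halogens bring a reaction energy for the fluoro member of -44.4 kcal/mol in electronic energy between the separate, relaxed molecules of the two sides at ωB97M-V/def2-TZVP//B3LYP-D3(BJ)/def2-SVP in the gas phase and a reaction energy for the bromo member of -45.1 kcal/mol in electronic energy between the separate, relaxed molecules of the two sides at ωB97M-V/def2-TZVP//B3LYP-D3(BJ)/def2-SVP in the gas phase. The nitrogen group stands alone with a reaction energy for the nitro member of -44.2 kcal/mol in electronic energy between the separate, relaxed molecules of the two sides at ωB97M-V/def2-TZVP//B3LYP-D3(BJ)/def2-SVP in the gas phase.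

A reaction energy speaks only of the two ends of the path. What of the transition state itself? The atom to inspect is the one that bears the group. By bond order is meant the Wiberg bond order in the IAO basis, by charge the IAO charge, at B3LYP-D3(BJ)/def2-SVP. In rising order of the charge on C2 at the transition state: the methylthio member, -0.20 e; the bromo member, -0.16 e, and the trifluoromethyl member, -0.16 e, about the same; the methyl member, -0.08 e, and the nitro member, -0.07 e, about the same; the methoxy member, 0.11 e; the fluoro member, 0.19 e. Does the variation reach C3, the atom that C2 is bonding to? Three members can serve as a sample: -0.27 e on C3 at the transition state of the methoxy member, -0.23 e on C3 at the transition state of the nitro member and -0.26 e on C3 at the transition state of the fluoro member.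

One last thing has to be known: where on the path the saddle point stands, and how the two new bonds share the work. As for its position, the transition state is early in all seven members. Which of the two new bonds has come further with oxygen on C2? C8-C6 has made 28% of its change in bond order at the transition state of the methoxy member, and C2-C3 has made 44% of its change in bond order. And with fluorine on C2? C8-C6 has made 23% of its change in bond order at the transition state of the fluoro member, and C2-C3 has made 44% of its change in bond order. And where the atom on C2 is nitrogen? C2-C3 is further along than C8-C6 at the transition state of the nitro member.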